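Question: when `ClC#[N+][N-]c1ccccc1` meets `C#CCCOC`, which of the two possible ring closures has the lower barrier, and how do the two transition states compare?

The labels show what sits on the reacting atoms. In `Cl[C:5]#[N+:2][N-:1]c1ccccc1` a chlorine stands on the carbon end C5 and a phenyl group on the nitrogen end N1, with N2 between them; N2 bears the formal positive charge and N1 the formal negative one. In `COCC[C:3]#[CH:4]` the terminal carbon C4 bears a hydrogen and the inner carbon C3 bears the methoxyethyl chain. Two bonds form on each path, and they differ in which alkyne carbon goes to which end of the phenyl-bearing reactant.

One orientation, `Cl[C:5]#[N+:2][N-:1]c1ccccc1.COCC[C:3]#[CH:4]>>COCC[c:3]1[n:1](-c2ccccc2)[n:2][c:5](Cl)[cH:4]1`, forms C5-C4 and N1-C3. This is the substituted carbon at nitrogen path, and it ends in `COCCc1cc(Cl)nn1-c1ccccc1`. The rival orientation, `Cl[C:5]#[N+:2][N-:1]c1ccccc1.COCC[C:3]#[CH:4]>>COCC[c:3]1[c:5](Cl)[n:2][n:1](-c2ccccc2)[cH:4]1`, forms C5-C3 and N1-C4. This is the substituted carbon at carbon path, and it ends in `COCC[c:3]1[cH:4][n:1](-c2ccccc2)[n:2][c:5]1Cl`. Both products hold a five-membered ring with two neighbouring nitrogens, the chlorine on C5 and the phenyl group on N1. They differ in the place of the chain, which stands next to N1 in one ring and next to C5 in the other.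

The forecaster reasoned that the highest occupied orbital of the phenyl-bearing reactant would be concentrated on N1. It reasoned that the chlorine would pull density away from C5 and make that carbon the electrophilic end. The alkyne should have its larger vacant lobe at C3 and its larger occupied lobe at C4. The forecaster expected that N1 would pair with C3 and that C5 would pair with C4. The forecaster reasoned that this orientation would bring the flexible chain next to the phenyl group. It expected that the electronic matching would outweigh that penalty. The forecaster expected that the substituted carbon at nitrogen path would have the lower barrier.

Unless something else is named, barriers are counted from the separated molecules and given in electronic energy, in the gas phase, at ωB97M-V/def2-TZVP//B3LYP-D3(BJ)/def2-SVP. The blind forecast that the substituted carbon at nitrogen path would have the lower barrier holds: the barrier in electronic energy above the separated molecules at ωB97M-V/def2-TZVP//B3LYP-D3(BJ)/def2-SVP in the gas phase on the substituted carbon at carbon path, 7.7 kcal/mol, is higher than that on the substituted carbon at nitrogen path, 5.2 kcal/mol. On the size of the gap, the blind forecast of 2.0 kcal/mol for the gap by which the substituted carbon at nitrogen path would lie below the other, both barriers taken in electronic energy above the separated molecules at ωB97M-V/def2-TZVP//B3LYP-D3(BJ)/def2-SVP in the gas phase, came out 0.5 kcal/mol too small, which counts as a hit.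

The substituted carbon at nitrogen path is favoured over the substituted carbon at carbon path, of the paths computed: the barrier in electronic energy above the separated molecules at ωB97M-V/def2-TZVP//B3LYP-D3(BJ)/def2-SVP in the gas phase of the substituted carbon at nitrogen path lies 2.5 kcal/mol below that of the substituted carbon at carbon path. The two ring products also stand apart in energy: the reaction energy in electronic energy between the separate, relaxed molecules of the two sides at ωB97M-V/def2-TZVP//B3LYP-D3(BJ)/def2-SVP in the gas phase on the substituted carbon at nitrogen path, -116.9 kcal/mol, is lower than that on the substituted carbon at carbon path, -114.9 kcal/mol.

What do the two transition states look like? Bond orders are Wiberg bond orders in the IAO basis and charges are IAO charges, at B3LYP-D3(BJ)/def2-SVP. The transition state is early in both paths. Along the substituted carbon at nitrogen path, C5-C4 has made 16% of its change in bond order at the transition state of the substituted carbon at nitrogen path, and N1-C3 has made 9% of its change in bond order. Turning to the substituted carbon at carbon path, C5-C3 has made 15% of its change in bond order at the transition state of the substituted carbon at carbon path, and N1-C4 has made 12% of its change in bond order. At the transition state of the substituted carbon at carbon path, C5-C3 and N1-C4 are about equally far along.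

How is charge spread over the reacting atoms? At the chlorine-bearing carbon, the charge on C5 at the transition state of the substituted carbon at carbon path, -0.06 e, and that at the transition state of the substituted carbon at nitrogen path, -0.05 e, are about the same. At the phenyl-bearing nitrogen, the charge on N1 at the transition state of the substituted carbon at carbon path, -0.16 e, is more positive than that at the transition state of the substituted carbon at nitrogen path, -0.19 e. The alkyne carbons carry -0.24 e on C4 at the transition state of the substituted carbon at nitrogen path and -0.01 e on C3. The same two atoms carry -0.22 e on C4 at the transition state of the substituted carbon at carbon path and -0.04 e on C3.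

One pair of barriers remains: the barrier in electronic energy above the separated molecules at B3LYP-D3(BJ)/def2-SVP in the gas phase on the substituted carbon at nitrogen path, 0.7 kcal/mol, is lower than that on the substituted carbon at carbon path, 3.3 kcal/mol.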